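What has to be known about the step `FC(CO[C@](c1nc(-c2ncc[nH]2)[nH]c1)([O-:4])[NH+:7]1CCCC1)(F)F.[O:10]=[c:6]1cccc[nH:8]1>>O(CC(F)(F)F)[C@]([OH:4])([N:7]1CCCC1)c1c[nH]c(n1)-c1ncc[nH]1.[n:8]1[c:6]([OH:10])cccc1`, if a barrier is to be named for it?

The forecaster pictured the pyridone as a shuttle working at both of its ends on the charged adduct. What can be read from the drawing alone? In the substrate, O4 carries a negative formal charge and N7 a positive one, and both are bonded to the same carbon. The pyridone bears H8 on N8 and O10 on C6. O4-H8 and H7-O10 form, while N7-H7 and N8-H8 break.

What would decide the height of the barrier? The forecaster argued that the oxide would be a very strong base and the ammonium a fairly strong acid. It reasoned that neutralising the two charges should release a great deal of energy. That release was expected to pay for the less favourable change on the pyridone side. The forecaster judged that little heavy-atom reorganisation should be needed. It expected zero-point effects to erode the barrier further.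

And which hydrogen would sit where? The forecaster argued that the oxide should be the stronger driving partner, so H8 should run ahead of H7. H8 was expected to be shared between N8 and O4, and to lie closer to O4. H7 should stay closer to N7, with a contracted distance to O10.

What happens here is a proton relay by way of 2-pyridone which converts a zwitterionic tetrahedral adduct into the neutral form.

Behind both energies and geometries stands the neural network potential OrbMol v2.

Gas-phase free energy (low modes after Grimme, 298 K, 1 atm) is meant, measured from the path's first minimum, unless noted; in that minimum the molecules form a single complex.

How high, then, is the climb? The computation shows a barrier of 1.5 kcal/mol. The blind guess of 3.0 kcal/mol for the barrier ended up 1.5 kcal/mol too high. And what does the whole step yield? This step has a reaction energy that comes to -2.9 kcal/mol from start to end of the path, the products lying together as one complex. The path started from a single initial conformer.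

The geometry comes next, and the two bonds that break are the place to begin. The optimised structures have N7-H7 measuring 1.04 Å at the path's start and an N8-H8 distance of 1.05 Å at the path's start. Next come an N7-H7 distance of 1.10 Å at the transition state and an N8-H8 distance of 1.36 Å in the transition structure.

Lengths alone leave open how much of each bond remains, and a second measure is needed. Wiberg bond orders come from GFN2-xTB. For the two bonds that break, the calculation returns a bond order of 0.68 for N7-H7 in the transition state and a bond order of 0.35 for N8-H8. The pyridone ring contributes a bond order of 1.39 for O10-C6.

What of the bond that forms at O4? This bond carries a bond order of 0.51 for O4-H8. Its lengths are an O4-H8 distance of 0.99 Å at the path's product end and an O4-H8 distance of 1.15 Å in the transition structure. The forecast of 1.15 Å for O4-H8 was right to the printed digit.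

And the bond that forms at O10? Here the computation yields a bond order of 0.20 for H7-O10. The geometry adds an H7-O10 distance of 1.01 Å in the path's last minimum and an H7-O10 distance of 1.47 Å at the saddle. The guess of 1.45 Å for H7-O10 turned out 0.02 Å too short. The potential aims to copy ωB97M-V/def2-TZVPD. To agree with DFT on like steps, the energy of the saddle point was lowered by three tenths of a kcal/mol.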